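The reactant is a five-membered ring holding one nitrogen atom, one methylene group and three carbon atoms that each carry an amino group; the product is a bicycle in which a three-membered ring shares an edge with a four-membered ring. The labelled reaction is `N[C:8]1=[N:2]C[C:6](N)=[C:4]1N>>N[C:8]1=[C:4](N)[C:6]2(N)C[N:2]12`. As drawn, the ring nitrogen N2 is doubly bonded to C8 and singly bonded to the methylene carbon, which in turn is joined to C6. One bond forms, C6-N2, and it closes the three-membered ring across the methylene group. In the same step C4-C6 drops to a single bond, C8-C4 rises to a double bond, and C8-N2 drops to a single bond.

Reactant end of the path, transition state, product end: in that order, the labelled atoms' IAO charges, at B3LYP-D3(BJ)/def2-SVP, in e: C6 0.09, 0.21, 0.20; C4 -0.05, -0.16, -0.10; C8 0.24, 0.25, 0.21; N2 -0.43, -0.47, -0.37.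

C4 is the middle carbon of the three amino-bearing ring carbons, flanked by C8 on one side and C6 on the other, and it keeps its amino group on both sides of the drawing. In the calculation, among the labelled atoms C4 has become more negative by 0.11 e on the way to the transition state, more than any other. C6 is the ring carbon next to the methylene group; in the product it is bonded to four partners, namely C4, the methylene carbon, its own amino nitrogen and N2. For this atom the computed charges show that among the labelled atoms C6 has become more positive by 0.12 e on the way to the transition state, more than any other. The four labelled atoms form the chain from N2 through C8 and C4 to C6, and taken together, the labelled atoms bear more charge, whatever its sign, at the transition state than at either end of the path.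

Bond by bond, the Wiberg order (IAO basis, at B3LYP-D3(BJ)/def2-SVP) at the reactant end of the path, then at the transition state, then at the product end: C6-N2 0.09, 0.53, 0.81; C4-C6 1.60, 0.95, 0.94; C8-C4 1.05, 1.51, 1.62; C8-N2 1.64, 1.07, 1.00.

The closure of C6-N2 leaves the amino groups and the methylene group attached where they were, and no bond of the drawing breaks. For this ring closure of the five-membered ring to the bicycle, the calculation gives a barrier in electronic energy above the minimum at the reactant end of the path at ωB97M-V/def2-TZVP//B3LYP-D3(BJ)/def2-SVP in the gas phase that comes to 65.3 kcal/mol.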